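Here is the step on the board: `CC[C:6](C)=[N+:4]=[N-:2].C[C:7]#[C:1]c1ccccn1>>CC[C@:6]1(C)[N:4]=[N:2][C:1](c2ccccn2)=[C:7]1C`.

We have two bonds to make, C6-C7 and N2-C1, and the drawing marks no bond as broken outright. C6 is the diazo carbon, carrying its methyl group and its ethyl group, and N2 is the terminal nitrogen of the diazo unit. C7 and C1 are the two alkyne carbons: C7 carries a methyl group and C1 carries the pyridine ring. Reading across the arrow, C6-N4 drops to a single bond and C7-C1 drops to a double bond. The new ring in the product holds five atoms: C6, N4, N2, C1 and C7.

The step drawn here, read from left to right, is a 1,3-dipolar cycloaddition of a diazo compound to an alkyne.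

We have one saddle point between these two ends. How high is it? And when one of us quotes its barrier, which number is meant: how far apart do the kinds of energy stand for this one structure?

We settle our convention: the level is ωB97M-V/def2-TZVP//B3LYP-D3(BJ)/def2-SVP in the gas phase, the energies are given in electronic energy and a barrier is counted from the separated molecules, unless something else is named. Bare electronic energy is our starting place, and there the step has a barrier that comes to 12.5 kcal/mol in electronic energy above the separated molecules at ωB97M-V/def2-TZVP//B3LYP-D3(BJ)/def2-SVP in the gas phase. Zero-point energy is the next term we write in, and with it the step shows a barrier that comes to 13.5 kcal/mol in electronic energy with zero-point energy above the separated molecules at ωB97M-V/def2-TZVP//B3LYP-D3(BJ)/def2-SVP in the gas phase. For enthalpy we put up a barrier that comes to 12.9 kcal/mol in enthalpy above the separated molecules at ωB97M-V/def2-TZVP//B3LYP-D3(BJ)/def2-SVP in the gas phase.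

Free energy comes next, in its harmonic form, and the step carries a barrier that comes to 26.8 kcal/mol in free energy (harmonic, 1 atm) above the separated molecules at ωB97M-V/def2-TZVP//B3LYP-D3(BJ)/def2-SVP in the gas phase. Measured against the bare electronic value, the barrier, counted from the separated molecules, rises by 14.3 kcal/mol when free energy (harmonic, 1 atm) takes the place of electronic energy at B3LYP-D3(BJ)/def2-SVP in the gas phase.

Now the soft vibrations. The treatment of low modes after Grimme gives each vibration an entropy between that of a harmonic oscillator and that of a free rotor, closer to the rotor the softer the vibration, while zero-point energy and enthalpy stay harmonic. With the low modes handled this way, the step carries a barrier that comes to 27.5 kcal/mol in free energy (low modes after Grimme, 1 atm) above the separated molecules at ωB97M-V/def2-TZVP//B3LYP-D3(BJ)/def2-SVP in the gas phase.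

One choice remains on our board, the standard state. What do the two free energies become when we change it? The harmonic treatment gives a barrier that comes to 24.9 kcal/mol in free energy (harmonic, 1 M) above the separated molecules at ωB97M-V/def2-TZVP//B3LYP-D3(BJ)/def2-SVP in the gas phase. The treatment after Grimme gives a barrier that comes to 25.6 kcal/mol in free energy (low modes after Grimme, 1 M) above the separated molecules at ωB97M-V/def2-TZVP//B3LYP-D3(BJ)/def2-SVP in the gas phase.

Where does the step lead? We also write down a reaction energy of -53.5 kcal/mol in electronic energy between the minima at the two ends of the path at B3LYP-D3(BJ)/def2-SVP in the gas phase. The path ends with a reaction energy of -58.8 kcal/mol in electronic energy between the minima at the two ends of the path at ωB97M-V/def2-TZVP//B3LYP-D3(BJ)/def2-SVP in the gas phase.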